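`C/[N:1]=[N+:3](\C)[N-:4]C(=O)C(F)(F)F.C[C:8](CC#N)=[CH2:5]`

A methyl group sits on N1, another on N3, and a trifluoroacetyl group on N4 of the three-nitrogen chain in `C/[N:1]=[N+:3](\C)[N-:4]C(=O)C(F)(F)F`. N1 and N3 are joined by a double bond, N3 carries the formal positive charge, and N4 carries the formal negative charge, with the carbonyl carbon of the acyl group bonded directly to it. The other reactant is `C[C:8](CC#N)=[CH2:5]`, an alkene with two unlike ends: C5 is a methylene end, whereas C8 bears a methyl group and a cyanomethyl group. The cyano group lies one methylene away from C8 and takes no part in the bond changes drawn.

The product is drawn as `C[N:1]1[N:3](C)[N:4](C(=O)C(F)(F)F)[C@:8](C)(CC#N)[CH2:5]1`. Reading the labels across the arrow, the two ends of the chain meet the two ends of the alkene: N1 is bonded to the methylene end, and N4, with its acyl group, to the substituted end. N1-C5 forms, and N4-C8 forms. N1-N3 drops to a single bond, and C5-C8 drops to a single bond. The formal charges on N3 and N4 are gone in the product, where every ring atom is neutral. The product ring has five members, three nitrogens in a row and two carbons. C8 now carries four different substituents, namely the methyl group, the cyanomethyl group, N4 and C5, and the product is drawn with one configuration at that centre. The transition state of this step has the endo shape. The height of that saddle point is a question for the calculation.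

Energies are electronic, at B3LYP-D3(BJ)/def2-SVP; the barrier is counted from the complex of the two partners; each number in a solvent rests on single points at the gas-phase geometries and is set against the gas phase; 0.5 kcal/mol or less counts as about the same. The calculation gives the step a barrier of 10.3 kcal/mol in the gas phase. Acetonitrile raises the barrier by 2.5 kcal/mol in the conductor-like model and raises it by 2.4 kcal/mol in SMD. Toluene raises the barrier by 1.2 kcal/mol in the conductor-like model and raises it by 0.7 kcal/mol in SMD. Of the two solvents in the conductor-like model, acetonitrile gives the higher barrier, by 1.3 kcal/mol. The charges are IAO charges. The labelled atoms are N1, N3 and N4 of the three-nitrogen chain and C5 and C8 of the alkene, and at them N1-C5 and N4-C8 form, and N1-N3 and C5-C8 drop to single bonds. The labelled atoms bear 0.22 e less charge, whatever its sign, at the transition state than at the reactant end of the path. Of every 100 steps computed alike whose labelled atoms bear over 0.10 e less charge, signs aside, at the transition state, acetonitrile in the conductor-like model lowers the barrier in 31, leaves it about the same in 35 and raises it in 34: this step is one of the 34 with the higher barrier; in SMD acetonitrile raises this step's barrier.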